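The forecaster could see the drawn structures, the list of bonds that change, and the method and medium in which the answer was wanted; it could see no energy, no length and no bond order from the calculation. The reactant `O=[CH:5][O:4][CH:8](O)O` has a formyl group on O4, and O4 is bonded to C8, which also carries two hydroxyl groups and the hydrogen H8. The products are `O[C:8](O)=[O:4]` and `O=[CH2:5]`. Reading the two sides against each other, C5-H8 forms, C8-H8 breaks and C5-O4 breaks, and C8-O4 rises to a double bond. The atoms C8, H8, C5 and O4 are the ones that take part, and at the transition state the reacting atoms form a ring of four atoms.

The forecaster pictured H8 moving as a hydride from C8 to the formyl carbon C5 while O4 let go of C5. It reasoned that the two hydroxyl groups on C8 would push electron density toward H8, and that C5 would accept the hydrogen because of its carbonyl group. The forecaster argued that a hydrogen bridging two carbons tied by one oxygen would sit at an angle away from linear, and that overlap with the accepting carbon would be poor. A shift of this kind in a neutral molecule was therefore expected to be costly. Against that, the forecaster judged that the activated donor carbon, the bare formyl acceptor and two closed-shell products would make the energy balance roughly even, and that this would pull the barrier down somewhat. For the geometry, the forecaster reasoned that donor and acceptor are both carbon and that the energy balance would be even, so the hydrogen should sit about midway between C8 and C5. It concluded that the transition state would be central.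

The geometry of the saddle point comes first. It is characterised by a single imaginary frequency of 1123i cm-1, and the question is where H8 stands between its two carbons. On the side of the new bond, the optimised structure has C5-H8 measuring 1.37 Å at the transition state, against C5-H8 measuring 1.11 Å at the product end of the path. The blind forecast of 1.38 Å for C5-H8 at the transition state is 0.01 Å longer than the calculated value and counts as a hit. On the side of the old bond, the starting value is C8-H8 measuring 1.11 Å at the reactant end of the path, and the saddle point shows C8-H8 measuring 1.47 Å at the transition state. For this second distance, the forecast of 1.36 Å for C8-H8 is 0.11 Å shorter than the calculated value and counts as a hit. The third bond of the ring that is given up is the link between the formyl carbon and O4, with C5-O4 measuring 1.33 Å at the reactant end of the path and C5-O4 measuring 1.60 Å at the transition state.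

Lengths alone do not say how much of each bond is left. For that purpose, bond orders are Wiberg bond orders in the IAO basis and charges are IAO charges, at B3LYP-D3(BJ)/def2-SVP. The hydrogen is held by a C5-H8 bond order of 0.45 at the transition state and a C8-H8 bond order of 0.35. Expressed as progress, C5-H8 stands at 50% of its change in bond order, and C8-H8 stands at 61% of its change in bond order. For the carbon-oxygen bond of the formyl group, C5-O4 stands at 46% of its change in bond order. Over the whole set, on average the three forming and breaking bonds stand at 53% of their change in bond order. As to where the saddle point lies on the way from reactant to products, the blind forecast that the transition state would be central holds: the saddle point is central.

What remains is the height of the climb. A convention has to be fixed for it: what follows is electronic energy at M06-2X/def2-TZVP on geometries from B3LYP-D3(BJ)/def2-SVP in the gas phase wherever nothing else is named, with each barrier counted from the minimum at the reactant end of the path. The two ends of the path are separated by a -2.8 kcal/mol reaction energy in electronic energy between the minima at the two ends of the path at M06-2X/def2-TZVP//B3LYP-D3(BJ)/def2-SVP in the gas phase. For the passage through the four-atom ring the calculation finds a barrier of 60.2 kcal/mol in electronic energy above the minimum at the reactant end of the path at M06-2X/def2-TZVP//B3LYP-D3(BJ)/def2-SVP in the gas phase. The blind forecast of 38.0 kcal/mol for the barrier in electronic energy above the minimum at the reactant end of the path at M06-2X/def2-TZVP//B3LYP-D3(BJ)/def2-SVP in the gas phase lies 22.2 kcal/mol under the calculated value.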